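What is the barrier of the step `O=[N+]([O-])c1ccc([C:2]#[CH:1])cc1.Cl[B:8](Cl)[Cl:4]>>O=[N+]([O-])c1ccc(/[C:2](=[CH:1]/[B:8](Cl)Cl)[Cl:4])cc1`, and what does that number become when the kind of energy and the level of theory are varied?

C1 is the terminal carbon of the alkyne and bears one hydrogen. C2 is its neighbour and bears a benzene ring, which carries a nitro group in the para position. B8 bears three chlorine atoms, and Cl4 is one of them. Reading across to the product, C1-B8 forms, C2-Cl4 forms and B8-Cl4 breaks, so two bonds form and one breaks. The triple bond C1-C2 is drawn as a double bond on the right. The step drawn here, read from left to right, is a haloboration of an alkyne, boron and the halogen adding to one side over four centres.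

How high is the saddle point between these two ends, and how many different numbers can honestly be quoted for it? The level is ωB97M-V/def2-TZVP//B3LYP-D3(BJ)/def2-SVP in the gas phase, the energies are given in electronic energy and a barrier is counted from the separated molecules, unless something else is named. On this footing the step has a barrier that comes to 15.3 kcal/mol above the separated molecules, in electronic energy at ωB97M-V/def2-TZVP//B3LYP-D3(BJ)/def2-SVP in the gas phase.

What does the zero-point term do to that number? The calculation arrives at a barrier that comes to 15.8 kcal/mol above the separated molecules, in electronic energy with zero-point energy at ωB97M-V/def2-TZVP//B3LYP-D3(BJ)/def2-SVP in the gas phase. Put as a shift, the barrier, counted from the separated molecules, moves by 0.5 kcal/mol when electronic energy with zero-point energy takes the place of electronic energy at B3LYP-D3(BJ)/def2-SVP in the gas phase: the two values count as about the same.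

The enthalpy of activation is the difference in heat content between the saddle point and the separated molecules at constant pressure. For this step the answer is a barrier that comes to 15.6 kcal/mol above the separated molecules, in enthalpy at ωB97M-V/def2-TZVP//B3LYP-D3(BJ)/def2-SVP in the gas phase. As a shift, the barrier, counted from the separated molecules, moves by 0.3 kcal/mol when enthalpy takes the place of electronic energy at B3LYP-D3(BJ)/def2-SVP in the gas phase: the two values count as about the same.

And the free energy? The harmonic treatment yields a barrier that comes to 26.4 kcal/mol above the separated molecules, in free energy (harmonic, 1 atm) at ωB97M-V/def2-TZVP//B3LYP-D3(BJ)/def2-SVP in the gas phase. The other standard state then gives a barrier that comes to 24.5 kcal/mol above the separated molecules, in free energy (harmonic, 1 M) at ωB97M-V/def2-TZVP//B3LYP-D3(BJ)/def2-SVP in the gas phase. With the low modes treated differently, the step shows a barrier that comes to 28.0 kcal/mol above the separated molecules, in free energy (low modes after Grimme, 1 atm) at ωB97M-V/def2-TZVP//B3LYP-D3(BJ)/def2-SVP in the gas phase. Both changes at once give a barrier that comes to 26.1 kcal/mol above the separated molecules, in free energy (low modes after Grimme, 1 M) at ωB97M-V/def2-TZVP//B3LYP-D3(BJ)/def2-SVP in the gas phase.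

What happens when the structures stay as they are and only the level changes? In the calculation, one set of structures, the saddle point and the minima on both sides as optimised at B3LYP-D3(BJ)/def2-SVP, gives a barrier in electronic energy above the separated molecules in the gas phase of 10.9 kcal/mol at B3LYP-D3(BJ)/def2-SVP, 14.8 kcal/mol at M06-2X/6-31G(d), 19.1 kcal/mol at M06-2X/def2-TZVP, 10.9 kcal/mol at PBE0-D3(BJ)/def2-TZVP and 15.3 kcal/mol at ωB97M-V/def2-TZVP. Set against the level of the geometry, the three shifts run as follows. For the first, in electronic energy in the gas phase, the change from B3LYP-D3(BJ)/def2-SVP to M06-2X/6-31G(d)//B3LYP-D3(BJ)/def2-SVP raises the barrier, counted from the separated molecules, by 3.9 kcal/mol. For the second, in electronic energy in the gas phase, the change from B3LYP-D3(BJ)/def2-SVP to M06-2X/def2-TZVP//B3LYP-D3(BJ)/def2-SVP raises the barrier, counted from the separated molecules, by 8.2 kcal/mol. For the third, in electronic energy in the gas phase, the change from B3LYP-D3(BJ)/def2-SVP to PBE0-D3(BJ)/def2-TZVP//B3LYP-D3(BJ)/def2-SVP moves the barrier, counted from the separated molecules, by 0.0 kcal/mol: the two values count as about the same.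

Where does the step lead? The path ends with a reaction energy that comes to -14.4 kcal/mol between the minima at the two ends of the path, in electronic energy at B3LYP-D3(BJ)/def2-SVP in the gas phase. It also shows a reaction energy that comes to -13.0 kcal/mol between the minima at the two ends of the path, in electronic energy at ωB97M-V/def2-TZVP//B3LYP-D3(BJ)/def2-SVP in the gas phase.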